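In `[CH3:8][OH:4].CC(C)(C)OC[C:7](C)=[O:9]>>[CH2:8]=[O:4].CC(C)(C)OC[C@H:7](C)[OH:9]`, H8-C7 and H4-O9 have to be made, and H8-C8 and O4-H4 have to be broken. As drawn, from left to right, this step is an uncatalysed transfer of two hydrogens from an alcohol to a carbonyl group. Alcohol side: methanol, `[CH3:8][OH:4]`. C8 carries O4, H8 and two further hydrogens, and O4 carries H4. Carbonyl side: a ketone, `CC(C)(C)OC[C:7](C)=[O:9]`. Its carbonyl carbon C7 bears O9, a methyl group and a methylene group, and that methylene group is tied through an ether oxygen to a tert-butyl group. H8 passes from C8 to C7. H4 passes from O4 to O9. C8-O4 rises to a double bond. C7-O9 drops to a single bond. The methanol fragment comes off as formaldehyde, `[CH2:8]=[O:4]`. The ketone comes out as an alcohol, `CC(C)(C)OC[C@H:7](C)[OH:9]`. C7 now has four different substituents, the former H8, O9, the methyl group and the methylene group, and the drawing gives it one defined configuration. One level serves throughout, B3LYP-D3(BJ)/def2-SVP, and the energies are electronic; nothing was optimised in a solvent model: the gas-phase geometries are kept, and the energy in such a model is computed on them as they are; a barrier is counted from the separated molecules. For this step a barrier of 21.8 kcal/mol in the gas phase stands beside one of 24.3 kcal/mol in a conductor-like polarizable continuum model of acetonitrile; the shift with the change of medium is +2.5 kcal/mol. Across the 249 steps counted in this class, the shifts centre on a median of +2.4 kcal/mol, with eight of ten inside +1.7 kcal/mol to +3.0 kcal/mol; this step belongs to those counted and lies within that span. As for a further step of this class, add 2.4 kcal/mol to its barrier in the gas phase to estimate the one in the conductor-like model of acetonitrile, the margin being 0.7 kcal/mol, the span's greatest distance from the median; the margin speaks of the shift alone and leaves open whether the continuum model is right. This step's barrier by the rule is 21.8 kcal/mol plus 2.4 kcal/mol, which is 24.2 kcal/mol; the calculation in the conductor-like model of acetonitrile gives 24.3 kcal/mol, and that leaves 0.1 kcal/mol, inside the margin; with nothing added the gap would be 2.5 kcal/mol. On the same geometries the more reliable ωB97M-V/def2-TZVP gives this step a gas-phase barrier of 31.0 kcal/mol.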